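`CO[C@H:8]1[CH:2]=[C:5](OC(C)(C)C)[C:3]1=O`

C3-C8 is the one bond that has to be broken, and no bond has to be made between atoms that start apart. The remaining changes sit on bonds already in place: C3-C5 rises to a double bond, C2-C8 rises to a double bond, and C5-C2 drops to a single bond.

The starting material, `CO[C@H]1C=C(OC(C)(C)C)C1=O`, is a ketone in a four-membered carbon ring that also holds a carbon-carbon double bond. With the labels on, it is `CO[C@H:8]1[CH:2]=[C:5](OC(C)(C)C)[C:3]1=O`. C3 is the carbonyl carbon, and its ring neighbours are C5 and C8. C8 is the one saturated ring carbon: it carries a hydrogen and a methoxy group, and it is drawn as a stereocentre. C2 carries a hydrogen and is the double-bond partner of C5. C5 carries a tert-butoxy group, bound through its oxygen. C8 and C5 stand across the ring from each other, each joined to both C2 and C3.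

The product, `CO/C=C/C(=C=O)OC(C)(C)C`, has no ring. With the labels on, it is `CO/[CH:8]=[CH:2]/[C:5](OC(C)(C)C)=[C:3]=O`. Its carbon chain runs C8, C2, C5, C3, and the carbonyl oxygen stays on C3 at the end of the chain. C3 now stands between two double bonds, one of them to that oxygen, and it carries no substituent. The methoxy group stays on C8, which keeps its hydrogen and now stands at the other end of the chain. C8 has three neighbours in the product, so the stereocentre is gone. C2 keeps its hydrogen. The tert-butoxy group stays on C5, which is joined to C2 and C3 as well. The new carbon-carbon double bond is drawn trans, with the methoxy group at one end and the carbon chain bearing the tert-butoxy group at the other. The methyl carbons of both oxygen groups stay as they are drawn in the starting material.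

A card of this reaction's class is counted over 35 reactions that we have computed ourselves, each with a path that joins its two ends; each is, as drawn, an electrocyclic ring opening of a cyclobutenone to a vinylketene; all of them have a group bound through O, N, S or Se as their varied group, and have 12 to 16 non-hydrogen atoms in all. The level is ωB97M-V/def2-TZVP//B3LYP-D3(BJ)/def2-SVP in the gas phase, the energies are electronic, and a barrier counts from the minimum at the reactant end of the path. The card's barriers have a median of 28.8 kcal/mol; eight of ten lie between 22.3 kcal/mol and 35.6 kcal/mol. With each member left out in turn, the median of the others misses its barrier by 4.4 kcal/mol on the mean and comes within two kcal/mol for 31% of them. The card's estimate for this reaction, made without it, comes to 28.7 kcal/mol. The calculation gives a barrier of 29.5 kcal/mol. Against the card's middle eight tenths this barrier lies inside the span. The estimate missed by 0.8 kcal/mol, too low; that is smaller than the card's mean error of 4.4 kcal/mol. At the saddle point, C3-C8: between 2.11 Å and 2.20 Å in eight of ten of the card's reactions, 2.15 Å by the card's estimate, 2.18 Å in the calculation. The saddle point is late, judged by how far the bond changes have come.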